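`CC(C)(C)C(=O)[C@@H]1C[C@@H:8]2[CH:3]=[CH:2][C@H:6]1[N:1]=[N:9]2`

The one substituent near the reacting atoms is a ketone carrying a tert-butyl group: its carbonyl carbon is attached to the ring carbon next to C6, and a methylene group links that ring carbon to C8. The reaction as drawn is `CC(C)(C)C(=O)[C@@H]1C[C@@H:8]2[CH:3]=[CH:2][C@H:6]1[N:1]=[N:9]2>>CC(C)(C)C(=O)[C@@H]1C[CH:8]=[CH:3][CH:2]=[CH:6]1.[N:9]#[N:1]`. The step drawn here, read from left to right, is a retro-Diels-Alder loss of dinitrogen from the bicyclic adduct of an azine and an alkene.

The left side is a single molecule, the bicyclic reactant `CC(C)(C)C(=O)[C@@H]1C[C@@H:8]2[CH:3]=[CH:2][C@H:6]1[N:1]=[N:9]2`. C6 and C8 are its two bridgeheads, each with one hydrogen, and three bridges of two atoms join them: N1 and N9 with their double bond, C2 and C3 with theirs, and the saturated two-carbon bridge that bears the ketone. C2 and C3 each carry one hydrogen. The right side has two molecules: the cyclohexadiene `CC(C)(C)C(=O)[C@H]1[CH:6]=[CH:2][CH:3]=[CH:8]C1`, in which C8, C3, C2 and C6 make up the diene, and dinitrogen, `[N:9]#[N:1]`. Two bonds break, C8-N9 and N1-C6, and no pair of atoms unbonded on the left is bonded on the right. C8-C3 rises to a double bond, as does C6-C2, and C2-C3 drops to a single bond. N9-N1 rises to a triple bond.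

Each reaction energy is taken between the separate, relaxed molecules of the two sides; the two levels differ in how the energy is computed, not in the structures: the geometries are those of B3LYP-D3(BJ)/def2-SVP; the comparison is of electronic energies in the gas phase. The reaction energy of this step is -39.5 kcal/mol at B3LYP/def2-SVP, -33.9 kcal/mol at B3LYP-D3(BJ)/def2-SVP: the reaction energy shifts by +5.6 kcal/mol. Within the class, over 538 counted steps, the median shift is +5.4 kcal/mol, with eight of ten between +4.8 kcal/mol and +5.9 kcal/mol; this step, one of those counted, lies inside that span. With a further step of this class in hand, the reaction energy at B3LYP-D3(BJ)/def2-SVP is estimated as the one at B3LYP/def2-SVP plus 5.4 kcal/mol, allowing 0.6 kcal/mol, that span's farthest reach from its median; such a margin covers the move from one level to the other and says nothing of the error left at the second. Worked on this step, -39.5 kcal/mol plus 5.4 kcal/mol makes -34.1 kcal/mol; the calculation at B3LYP-D3(BJ)/def2-SVP has -33.9 kcal/mol, 0.2 kcal/mol away, inside the margin.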